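Which bonds have to be made and broken in this reaction? Here it is as drawn: `Clc1ccc(/[CH:3]=[CH:2]/[CH2:5][O:8][C:9](C(Cl)(Cl)Cl)=[NH:1])cc1>>Clc1ccc([C@@H:3]([NH:1][C:9](C(Cl)(Cl)Cl)=[O:8])[CH:2]=[CH2:5])cc1`. N1-C3 has to form, and O8-C5 has to break.

As drawn, from left to right, this step is a [3,3]-sigmatropic rearrangement of an allylic imidate to an amide (the Overman type).

What do you have on the left? You have an imidate. C9 carries a trichloromethyl group, a single bond to O8 and a double bond to N1, and N1 bears one hydrogen. From O8 the chain runs to the methylene carbon C5 and on to C2, which is joined to C3 by a double bond drawn trans. C3 bears one hydrogen and a para-chlorophenyl ring.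

And on the right? You have an amide, in which N1 joins C9 to C3 and still bears one hydrogen. O8 is now the carbonyl oxygen on C9, with no other partner.

What becomes of the double bonds? C9-O8 rises to a double bond, and N1-C9 drops to a single bond. C5-C2 rises to a double bond, and C2-C3 drops to a single bond.

Where does that leave the carbon atoms at the far end of the chain? C5 is now the methylene end of a vinyl group. C3 is a stereocentre with one configuration drawn, and its four partners are hydrogen, the para-chlorophenyl ring, N1 and C2.

The energies are electronic, in the gas phase; by reaction energy is meant the difference between the reactant and the product, each at its lowest located minimum; one set of geometries, optimised at B3LYP-D3(BJ)/def2-SVP, serves both levels.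

This step's reaction energy reads -15.6 kcal/mol at B3LYP-D3(BJ)/def2-SVP and -14.6 kcal/mol at ωB97M-V/def2-TZVP; that is a shift of +1.0 kcal/mol.

In this class, with 279 steps counted, the shift has its median at +2.6 kcal/mol; +0.6 kcal/mol to +4.7 kcal/mol holds eight of ten; this step is among those counted and lies inside that span.

As to a further step of the class, add 2.6 kcal/mol to the value at B3LYP-D3(BJ)/def2-SVP, and the result estimates its reaction energy at ωB97M-V/def2-TZVP, give or take 2.1 kcal/mol (how far the span above reaches from its median); the margin tells how well the one level can stand in for the other in this class, not how accurate either is.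

This step by the rule: -15.6 kcal/mol plus 2.6 kcal/mol comes to -13.0 kcal/mol; at ωB97M-V/def2-TZVP the calculation gives -14.6 kcal/mol, a gap of 1.6 kcal/mol, inside the margin.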